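What does it take to carry one hydrogen across this structure, `C[B@@H-:4](c1ccc([N+](=O)[O-])cc1)[N+:9](C)=[CH2:3]>>C[B:4](c1ccc([N+](=O)[O-])cc1)[N:9](C)[CH3:3]`? As drawn, from left to right, this step is a hydride shift from boron to carbon in the Lewis adduct of a borane and an imine. The step starts from the Lewis adduct of the borane and the imine, and the B-N bond stays; the saddle point and the path are computed here for that adduct alone, in the gas phase.

Let us read the left side together. B4 holds a methyl group, an aryl ring bearing the nitro group, H4 and N9. N9 holds a methyl group and is drawn double to C3, a methylene end. Boron is drawn with the minus charge and nitrogen with the plus. On the right both formal charges are gone, and C3 has become a methyl group. So H4-C3 forms, B4-H4 breaks, and C3-N9 drops to a single bond. B4 and C3 are both joined to N9, so H4 moves between two atoms that share a neighbour.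

How far apart are H4 and C3 at the saddle point, and how far has each bond come? The path opens with B4-H4 at 1.23 Å at the reactant end of the path. The saddle point shows lengths of 1.93 Å for H4-C3 and 1.27 Å for B4-H4 at the transition state, and the path ends with H4-C3 at 1.10 Å at the product end of the path. By bond order is meant the Wiberg bond order in the IAO basis, by charge the IAO charge. We note that H4-C3 has covered 11% of the way to its product bond order at the transition state, and that B4-H4 has covered 20% of the way to its product bond order. On average the two forming and breaking bonds stand at 15% of their change in bond order, and this is an early transition state. What of the two bonds to N9? There we find a bond order of 1.52 for C3-N9 at the transition state and a bond order of 0.63 for B4-N9.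

What motion carries the structure across the saddle point? We find a single imaginary frequency of 347i cm-1, and of the stretching of the two forming and breaking bonds in the imaginary mode, H4-C3 makes up 98%. What charge does H4 carry on its way? We begin with H4 with a charge of -0.05 e at the reactant end of the path, and we arrive at H4 with a charge of 0.00 e at the transition state.

Now we need the height of the saddle point. What follows is electronic energy at B3LYP-D3(BJ)/def2-SVP in the gas phase, with each barrier counted from the reactant at its lowest located minimum, wherever nothing else is named. The calculation gives a barrier that comes to 29.9 kcal/mol above the reactant at its lowest located minimum, in electronic energy at B3LYP-D3(BJ)/def2-SVP in the gas phase. Where does the step end? The path has a single stage, and next comes a -31.0 kcal/mol reaction energy between the reactant and the product, each at its lowest located minimum, in electronic energy at B3LYP-D3(BJ)/def2-SVP in the gas phase.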